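At the reactant end of the path, before any bond has started to change, two molecules are present that share no bond, and the step as drawn is `C/[C:2](C1CC1)=[S+:1]\[O-:4].C[C:9]#[C:7]Br>>C[C@:2]1(C2CC2)[S:1][O:4][C:9](C)=[C:7]1Br`.

The step drawn here, read from left to right, is a 1,3-dipolar cycloaddition of a sulfine (a thiocarbonyl oxide) to an alkyne.

The sulfine is `C/[C:2](C1CC1)=[S+:1]\[O-:4]`. Its three reacting atoms form the chain C2, S1, O4: C2 is joined to S1 by a double bond, and S1 is joined to O4 by a single bond. S1 bears a formal positive charge and O4 a formal negative charge. C2 carries a methyl group and a cyclopropyl group, while S1 and O4 carry no further substituent. The alkyne is `C[C:9]#[C:7]Br`. Its two carbons, C7 and C9, are joined by a triple bond; C7 carries the bromine atom and C9 carries a methyl group. The product is `C[C@:2]1(C2CC2)[S:1][O:4][C:9](C)=[C:7]1Br`.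

Reading across the arrow, two new bonds join the partners. C2-C7 forms between the carbon end of the sulfine chain and the bromine-bearing alkyne carbon. O4-C9 forms between the oxygen end of that chain and the methyl-bearing alkyne carbon. C2-S1 drops to a single bond, and C7-C9 drops to a double bond. S1-O4 is drawn as a single bond on both sides of the arrow. The formal charges on S1 and O4 are absent from the drawn product. Atoms joined in a reactant stay joined in the product, so the drawing shows no bond broken outright.

The product contains a ring of five atoms, which runs C2, S1, O4, C9, C7 and closes back to C2. In it, C2 holds four different substituents: S1, C7, the methyl group and the cyclopropyl group, and the drawing gives this carbon a defined configuration. C7 keeps its bromine atom and C9 keeps its methyl group, and these two ring carbons carry the remaining double bond. The three-membered ring of the cyclopropyl group and both methyl groups keep their connections from end to end. Between the two ends of the path, at the saddle point, the reacting atoms form a ring of five atoms.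

Counted from the complex of the two partners, the energies are electronic, at B3LYP-D3(BJ)/def2-SVP in the gas phase; how far a bond has come is measured by the share made of its change in Wiberg bond order from end to end of the path. 21.6 kcal/mol is the barrier, -56.5 kcal/mol the reaction energy. The saddle point in numbers: C2-C7 2.33 Å (bond order 0.28) and O4-C9 2.16 Å (bond order 0.27). The 405 steps of its class, computed alike, have a median of 30% for how far the two forming bonds have come at the saddle point, and eight of ten lie between 28% and 31%; here it is 27% on the mean: this step lies at the lower edge of that span, within a point of its end. These steps split at their median reaction energy, -57.5 kcal/mol: the more downhill half has its saddle points at a median of 29%, the other half at 30%: within a point of each other: in this class the two halves do not part; this step is of the less downhill half. Its class beside two others computed alike, in the order of their median reaction energies; each gives that median and the median of how far the bonds have come at the saddle points: this step's class, 405 steps: -57.5 kcal/mol, 30%; a 1,3-dipolar cycloaddition of an azide to an alkene, 434 steps: -21.0 kcal/mol, 35%; a [2+2] cycloreversion of a beta-lactam to an alkene and an isocyanate, 34 steps: +13.8 kcal/mol, 66%. In this step's class the bonds have come within 2 points of the class's median in eight of ten or more of the steps: so much to allow for on a next step of the class. Oxidised sulfur needs a larger basis than def2-SVP. On the same geometries the more reliable ωB97M-V/def2-TZVP gives this step a barrier of 27.9 kcal/mol and a reaction energy of -49.9 kcal/mol. At ωB97M-V/def2-TZVP the median reaction energy for this step's class would be about -50 kcal/mol in place of -57.5 kcal/mol.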